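Two bonds have to be made in `[CH2:8]=[N+:6]=[N-:4].COC(OC)[CH:7]=[C:5](C)C>>COC(OC)[C@H:7]1[N:4]=[N:6][CH2:8][C:5]1(C)C`, C8-C5 and N4-C7, and none has to be broken outright. C5-C7 drops to a single bond. C8-N6 drops to a single bond as well.

Read the two reactants atom by atom. In `[CH2:8]=[N+:6]=[N-:4]` the chain runs from the methylene carbon C8 through the central nitrogen N6, which bears the formal positive charge, to the terminal nitrogen N4, which bears the formal negative charge. In `COC(OC)[CH:7]=[C:5](C)C` the double bond joins C7 and C5. C7 carries one hydrogen and a dimethoxymethyl group, and C5 carries two methyl groups. Each end of the chain is therefore joined to one alkene carbon: the methylene carbon C8 goes to C5, and the terminal nitrogen N4 goes to C7.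

In `COC(OC)[C@H:7]1[N:4]=[N:6][CH2:8][C:5]1(C)C` the atoms C7, N4, N6, C8 and C5 make a ring of five atoms. Counted around it, C7 is bonded to N4, N4 to N6, N6 to C8, C8 to C5, and C5 to C7. The dimethoxymethyl group stays outside the ring on C7, and both methyl groups stay on C5. Neither nitrogen carries a formal charge in this structure.

The step drawn here, read from left to right, is a 1,3-dipolar cycloaddition of a diazo compound to an alkene.

Two conventions hold from here on. Unless something else is named, barriers are counted from the complex of the two partners and given in electronic energy, in the gas phase, at B3LYP-D3(BJ)/def2-SVP. By bond order is meant the Wiberg bond order in the IAO basis.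

The atom pairs to watch are C8 with C5, and N4 with C7. In the calculation, once 4% of the stretch of the path in which the bonds change lies behind, the electronic energy at B3LYP-D3(BJ)/def2-SVP in the gas phase has come to 13.1 kcal/mol above the complex of the two partners; C8-C5 measures 2.61 Å (bond order 0.07), N4-C7 measures 2.63 Å (0.05).

Where does the transition state lie? The transition state lies at 35% of the stretch of the path in which the bonds change. The reacting atoms C5, C7, N4, N6 and C8 form a ring of five atoms there. Back to C8, C5, N4 and C7. On the computed path, once 35% of the stretch of the path in which the bonds change lies behind, the electronic energy at B3LYP-D3(BJ)/def2-SVP in the gas phase has come to 22.0 kcal/mol above the complex of the two partners; C8-C5 measures 2.20 Å (bond order 0.36), N4-C7 measures 2.36 Å (0.28).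

How high is the barrier at this point? The calculation finds a 22.0 kcal/mol barrier above the complex of the two partners, in electronic energy at B3LYP-D3(BJ)/def2-SVP in the gas phase. Beside it stands a 22.9 kcal/mol barrier above the complex of the two partners, in electronic energy at ωB97M-V/def2-TZVP//B3LYP-D3(BJ)/def2-SVP in the gas phase.

Is the transition state early or late in bond order? At the transition state the two forming bonds stand, on average, at 33% of their change in bond order; under 40% counts as early and over 60% as late, so it is early; the per cent of the stretch measures something else, the place on the way.

The path runs in one stage.

The point at 35% of the stretch of the path in which the bonds change is not the path's end: its energy stands 47.6 kcal/mol above the minimum at the product end of the path. The step carries a reaction energy of -25.6 kcal/mol between the minima at the two ends of the path, in electronic energy at B3LYP-D3(BJ)/def2-SVP in the gas phase. B3LYP-D3(BJ)/def2-SVP puts this step's reaction energy too high: on the same geometries ωB97M-V/def2-TZVP gives -33.5 kcal/mol.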